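What do the drawn structures alone tell us? The first partner, `C/[N+:9]([CH2-:5])=[CH:3]/C#N`, has a positively charged nitrogen N9 carrying a methyl group. On one side of N9 stands the methylene carbon C5, drawn with the negative charge. On the other side stands C3, drawn with a double bond to N9, bearing one hydrogen and a cyano group. The second partner, `C[C:2](C#N)=[CH2:6]`, is an alkene whose carbon C2 carries a methyl group and a cyano group, while C6 is an unsubstituted methylene end. The product, `C[N:9]1[CH2:5][CH2:6][C@:2](C)(C#N)[C@@H:3]1C#N`, is a saturated ring of five atoms with nitrogen in it and two cyano groups on neighbouring carbons.

Reading reactants against product gives the list of changes. C3-C2 forms, joining the two cyano-bearing carbons. C5-C6 forms, joining the two methylene carbons. C2-C6 drops to a single bond, and so does N9-C3. The calculation followed the exo arrangement of the two partners.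

A sceptic can take nothing further from the drawing, and several things remain open. Do the bonds change in a single sweep, or does the path halt somewhere between? Where on the path does the transition state lie? How high is it? What do the two new bonds look like at chosen points of the path?

To speak of how far a bond has come, a measure has to be agreed: the charges are IAO charges and the bond orders are of Wiberg's kind, in the IAO basis. On the question of a halt, along the path the bonds change in one stage. For the place of the saddle point, the transition state comes at 36% of the stretch of the path in which the bonds change; and judged by how far the bond changes have come, the transition state is early.

Heights need a convention as well: the level is B3LYP-D3(BJ)/def2-SVP in the gas phase and the energies are given in electronic energy, unless something else is named; a barrier is counted from the complex of the two partners. The path's own top then comes out as a barrier of 9.6 kcal/mol in electronic energy above the complex of the two partners at B3LYP-D3(BJ)/def2-SVP in the gas phase. A check of one number against a second method is only prudent, and it yields a barrier of 12.9 kcal/mol in electronic energy above the complex of the two partners at ωB97M-V/def2-TZVP//B3LYP-D3(BJ)/def2-SVP in the gas phase.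

Now to the molecule itself, beyond the saddle point. The things to look at are the two carbon-carbon contacts and the energy that goes with them. 50% into the stretch of the path in which the bonds change, the electronic energy at B3LYP-D3(BJ)/def2-SVP in the gas phase stands at 6.5 kcal/mol above the complex of the two partners; C3-C2 is 2.61 Å long (bond order 0.30), C5-C6 is 1.97 Å long (0.63).

Each new bond also has its own mark of progress, which can be asked for separately. For the bond between the methylene carbons, C5-C6 reaches half of its change at 44% of the stretch of the path in which the bonds change. For the bond between the cyano-bearing carbons, C3-C2 reaches half of its change at 67% of that stretch.

What remains to be known is how the ring stands close to the product end of the stretch. Again the two new contacts and the energy are the quantities to inspect. 97% into the stretch of the path in which the bonds change, the electronic energy at B3LYP-D3(BJ)/def2-SVP in the gas phase stands at 28.5 kcal/mol below the complex of the two partners; C3-C2 is 1.82 Å long (bond order 0.79), C5-C6 is 1.56 Å long (0.98).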